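The forecaster saw the structures, the bonds that change, the level and the medium, and it saw no number of the calculation. The reaction in view is `COc1cc[n:1]cc1.C/C=C/[CH2:7][Br:4]>>C/C=C/[CH2:7][n+:1]1ccc(OC)cc1.[Br-:4]`. The step drawn here, read from left to right, is a Menshutkin-type alkylation of an azine at nitrogen by an alkyl halide. Partner A is `COc1cc[n:1]cc1`, which bears N1, and partner B is `C/C=C/[CH2:7][Br:4]`, which bears Br4 and C7. Partner A carries a methoxy group on the ring carbon opposite N1. Partner B carries its bromine on C7, a methylene carbon next to the double bond. The drawn change is that N1-C7 forms and C7-Br4 breaks. What the drawing leaves open is how hard the step is, how long the two bonds are at the saddle point, and what that saddle point looks like.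

From the structures alone, how hard should the step be? The forecaster reasoned that the methoxy group would raise the nucleophilicity of N1. It reasoned that the double bond next to C7 would conjugate with the partly made and partly broken bonds and lower the barrier. It expected the primary carbon C7 to offer an open backside. Bromide should leave readily, and the forecaster thought the polar continuum should stabilise the separating charges. The forecaster concluded that the step should be comparatively facile, and it guessed a definite figure for the barrier. The forecaster reasoned that charge separation and ionic products would make the transition state central in bond orders. It pictured C7-Br4 stretched at that point. It pictured N1-C7 with bonding already present at that point.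

Each of these claims needs a number before it can stand, and any height needs its terms stated before it can be weighed: unless something else is named, an energy here is an electronic energy at ωB97M-V/def2-TZVP on geometries from B3LYP-D3(BJ)/ma-def2-SVP (with p functions on hydrogen) in a conductor-like polarizable continuum model of acetonitrile, and a barrier is counted from the separated molecules; the geometries were optimised in that medium too. Does the step go down in energy at all? Between the two sides stands a -20.4 kcal/mol reaction energy in electronic energy between the separate, relaxed molecules of the two sides at ωB97M-V/def2-TZVP//B3LYP-D3(BJ)/ma-def2-SVP (with p functions on hydrogen) in a conductor-like polarizable continuum model of acetonitrile. How many stages lie on the way? The path runs in one stage.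

How high is the climb? One answer is a 4.8 kcal/mol barrier in electronic energy above the separated molecules at B3LYP-D3(BJ)/ma-def2-SVP (with p functions on hydrogen) in a conductor-like polarizable continuum model of acetonitrile. The answer that the stated terms call for is an 11.7 kcal/mol barrier in electronic energy above the separated molecules at ωB97M-V/def2-TZVP//B3LYP-D3(BJ)/ma-def2-SVP (with p functions on hydrogen) in a conductor-like polarizable continuum model of acetonitrile. The blind forecast of 17.0 kcal/mol for the barrier in electronic energy above the separated molecules at ωB97M-V/def2-TZVP//B3LYP-D3(BJ)/ma-def2-SVP (with p functions on hydrogen) in a conductor-like polarizable continuum model of acetonitrile came out 5.3 kcal/mol too high.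

What does that climb go into? The electronic distortion energy of partner A at B3LYP-D3(BJ)/ma-def2-SVP (with p functions on hydrogen) in a conductor-like polarizable continuum model of acetonitrile, 0.2 kcal/mol, is smaller than that of partner B, 10.1 kcal/mol. The partners meet with an electronic interaction energy of -5.4 kcal/mol between the two distorted partners at the transition state at B3LYP-D3(BJ)/ma-def2-SVP (with p functions on hydrogen) in a conductor-like polarizable continuum model of acetonitrile. Which pair of frontier orbitals lies closer? The gap from the HOMO of partner A to the LUMO of partner B at B3LYP-D3(BJ)/ma-def2-SVP (with p functions on hydrogen), 5.8 eV, is smaller than the gap from the HOMO of partner B to the LUMO of partner A at B3LYP-D3(BJ)/ma-def2-SVP (with p functions on hydrogen), 6.2 eV.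

Where do the atoms stand at the top of the climb? The two bonds have to be inspected one at a time. The breaking bond starts from C7-Br4 at 2.03 Å at the reactant end of the path, and the saddle point has C7-Br4 at 2.54 Å at the transition state. The forecast of 2.45 Å for C7-Br4 came out 0.09 Å too short, which counts as a hit. Now the other bond. Its end point is N1-C7 at 1.49 Å at the product end of the path, and the saddle point has N1-C7 at 2.41 Å at the transition state. The forecast of 2.15 Å for N1-C7 came out 0.26 Å too short.

The next question concerns the bonding itself, and it needs a definition: the bond orders are of Wiberg's kind, in the IAO basis and the charges are IAO charges, at B3LYP-D3(BJ)/ma-def2-SVP (with p functions on hydrogen). The saddle point carries an N1-C7 bond order of 0.18 at the transition state and a C7-Br4 bond order of 0.43. How much charge has crossed between the partners? Partner A has given up 0.16 e of charge at the transition state, and partner B has taken up 0.16 e of charge at the transition state. How far has each bond come? N1-C7 stands at 19% of its change in bond order at the transition state, and C7-Br4 stands at 53% of its change in bond order. On average the two forming and breaking bonds stand at 36% of their change in bond order, with a synchronicity of 0.53 at the transition state. The blind forecast that the transition state would be central does not hold: the saddle point is early.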